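Student: Which bonds have to be made and which broken in `N#C[C:6]1=[C:5](C#N)[C@@:3]2(c3cccnc3)[CH:11]=[CH:9][C@@H:8]1[CH2:1][CH2:4]2>>N#C[c:6]1[c:5](C#N)[c:3](-c2cccnc2)[cH:11][cH:9][cH:8]1.[CH2:1]=[CH2:4]`, and what is each molecule here?

Tutor: C3-C4 and C8-C1 break, and C1-C4 rises to a double bond. The step drawn here, read from left to right, is a retro-Diels-Alder loss of an alkene from a bicyclooctadiene to an arene. Let us take the molecules one at a time. The reactant, `N#C[C:6]1=[C:5](C#N)[C@@:3]2(c3cccnc3)[CH:11]=[CH:9][C@@H:8]1[CH2:1][CH2:4]2`, is a bicyclic molecule with two bridgehead carbons, C3 and C8, linked by three bridges of two carbons each. One bridge is C5-C6, drawn as a double bond, with a cyano group on each of its carbons; C5 is attached to C3 and C6 to C8. Another bridge is C9-C11, also drawn double, with one hydrogen on each carbon; C11 is attached to C3 and C9 to C8. The remaining bridge is C1-C4, drawn single, a pair of methylene groups with C4 on C3 and C1 on C8. The bridgehead C3 bears a pyridine ring, joined through a ring carbon two bonds away from the ring nitrogen, and the bridgehead C8 bears one hydrogen. On the product side stand two molecules. The larger one, `N#C[c:6]1[cH:8][cH:9][cH:11][c:3](-c2cccnc2)[c:5]1C#N`, has a benzene ring made of C3, C5, C6, C8, C9 and C11. In that ring C3-C5, C3-C11, C6-C8 and C8-C9, all drawn single in the reactant, gain double-bond character. The two cyano groups sit on neighbouring ring carbons, and the pyridine ring sits on C3, next to C5. The other molecule is ethene, `[CH2:1]=[CH2:4]`, built from C1 and C4 with two hydrogens on each. The geometries come from B3LYP-D3(BJ)/def2-SVP and stay the same at both levels; the comparison is of electronic energies in the gas phase; by reaction energy is meant the difference between the separate, relaxed molecules of the two sides. The reaction energy of this step is -0.9 kcal/mol at B3LYP-D3(BJ)/def2-SVP, 3.0 kcal/mol at ωB97M-V/def2-TZVP: the reaction energy shifts by +3.9 kcal/mol; the reaction energy's sign turns between the two levels. For this class (149 counted steps), the shift has its median at +3.6 kcal/mol; +2.4 kcal/mol to +5.3 kcal/mol holds eight of ten; among those counted, this step lies inside that span. On a further step of the class, the class's rule gives that step's reaction energy at ωB97M-V/def2-TZVP as the one at B3LYP-D3(BJ)/def2-SVP plus 3.6 kcal/mol; 1.7 kcal/mol is the margin, as far as that span reaches from the median; such a margin covers the move from one level to the other and says nothing of the error left at the second. This step by the rule: -0.9 kcal/mol plus 3.6 kcal/mol comes to 2.7 kcal/mol; the value computed at ωB97M-V/def2-TZVP is 3.0 kcal/mol, a gap of 0.3 kcal/mol, inside the margin.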